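At the reactant end of the path stand two molecules, an azide and a terminal alkyne, and the step as drawn reads `COC[N:8]=[N+:6]=[N-:2].COC(=O)OC[C:1]#[CH:7]>>COC[n:8]1[n:6][n:2][c:1](COC(=O)OC)[cH:7]1`. As drawn, from left to right, this step is a 1,3-dipolar cycloaddition of an azide to an alkyne. The azide is a chain of three nitrogen atoms, N8, N6 and N2, with a positive formal charge on N6 and a negative one on N2. N8 carries a methylene group that is bonded to a methoxy oxygen, and N2 is the terminal atom of the chain. The alkyne has its triple bond between C1 and C7. C7 bears the hydrogen atom; C1 carries a methylene group, and that methylene group is bonded through oxygen to a carbonate unit that ends in a methoxy group. Comparing the two sides of the drawing, two bonds form: N8-C7 and N2-C1. N8-C7 joins the substituted nitrogen of the azide to the carbon that bears the hydrogen. N2-C1 joins the terminal nitrogen to the carbon that bears the methylene group. Each end of the azide chain thus meets one end of the triple bond. The drawn product holds a five-membered ring of three nitrogen atoms and two carbon atoms. N6-N2 lies inside the azide chain, C7-C1 is the former triple bond, and both stand in that ring as drawn.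

The path between these two ends is told in energies and bond orders. On this path, unless something else is named, an energy here is an electronic energy at B3LYP-D3(BJ)/def2-SVP in the gas phase, and a barrier is counted from the complex of the two partners. Charges are IAO charges and bond orders are Wiberg bond orders in the IAO basis. The pairs of atoms to watch are N8 with C7 and N2 with C1. 2% of the way along the stretch of the path in which the bonds change the electronic energy at B3LYP-D3(BJ)/def2-SVP in the gas phase lies 13.8 kcal/mol above the complex of the two partners; N8-C7 measures 2.44 Å (bond order 0.08), N2-C1 measures 2.57 Å (0.06).

Where along this stretch does the transition state lie? The transition state is reached at 31% of the stretch of the path in which the bonds change. How high does it stand? The calculation gives a barrier above the complex of the two partners, in electronic energy at B3LYP-D3(BJ)/def2-SVP in the gas phase that comes to 20.1 kcal/mol. Beside it stands a barrier above the complex of the two partners, in electronic energy at ωB97M-V/def2-TZVP//B3LYP-D3(BJ)/def2-SVP in the gas phase that comes to 22.6 kcal/mol. How far have the two forming bonds changed in bond order at the transition state? At the transition state the two forming bonds stand, on average, at 22% of their change in bond order; under 40% counts as early and over 60% as late, so it is early; the per cent of the stretch measures something else, the place on the way. The path has a single stage.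

The bonds to read next are again N8-C7 and N2-C1. 50% of the way along the stretch of the path in which the bonds change the electronic energy at B3LYP-D3(BJ)/def2-SVP in the gas phase lies 13.1 kcal/mol above the complex of the two partners; N8-C7 measures 1.92 Å (bond order 0.59), N2-C1 measures 2.00 Å (0.56). At 50% of that stretch the path is not yet at its end: the energy there lies 79.0 kcal/mol above the minimum at the product end of the path. The complete path has a reaction energy between the minima at the two ends of the path, in electronic energy at B3LYP-D3(BJ)/def2-SVP in the gas phase that comes to -65.9 kcal/mol.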